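The bonds that have to be made and broken are read from the labels of `O=[N+]([O-])c1cccc([C:4]#[N+:3][O-:9])c1.C[C:6]#[CH:5]>>C[c:6]1[c:4](-c2cccc([N+](=O)[O-])c2)[n:3][o:9][cH:5]1`. One reactant is a benzene ring with two substituents in a meta relation: a nitro group and a chain of three atoms, C4, N3 and O9. C4 is the carbon of this chain, bonded to the benzene ring and triple-bonded to N3; N3 carries a formal positive charge, and O9, bonded to N3 alone, a formal negative charge. The other reactant is propyne, whose triple bond joins C5 to C6: C5 is the terminal carbon and bears one hydrogen, while C6 bears the methyl group. C4-C6 forms, joining the carbon of the chain to the methyl-bearing carbon, and O9-C5 forms, joining the oxygen of the chain to the terminal carbon. No bond breaks as drawn. C4-N3 drops from a triple to a double bond, and C6-C5 drops from a triple to a double bond. The formal charges on N3 and O9 are gone in the drawn product. The product contains a new ring of five atoms, with oxygen and nitrogen as neighbours. In this ring C4 bears the nitro-substituted benzene ring, C6 the methyl group and C5 its hydrogen.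

For this reaction's class there is a card (the numbers of one class's reactions, counted together), made from 47 reactions that we computed ourselves; as drawn, each is a 1,3-dipolar cycloaddition of a nitrile oxide to an alkyne; these reactions all pair a nitrile oxide with a terminal alkyne; of each the card counts the path that bonds the substituted carbon of the alkyne to the carbon end of the dipole. Measured from the separated molecules, every barrier here is an electronic energy at ωB97M-V/def2-TZVP//B3LYP-D3(BJ)/def2-SVP in the gas phase. On the card the middle eight tenths of the barriers run from 10.7 kcal/mol to 16.7 kcal/mol, around a median of 14.2 kcal/mol. As an estimate for a member left out, the median of the others has a mean absolute error of 1.9 kcal/mol; for 66% of the members it lies within two kcal/mol. Made without this reaction, the estimate is 14.2 kcal/mol. Computed for this reaction itself, the barrier is 16.7 kcal/mol. The range of eight in ten of the card's barriers has this one at its upper edge, within 0.1 kcal/mol of that end. Estimate and calculation lie 2.5 kcal/mol apart, the estimate too low; on the mean the card errs by 1.9 kcal/mol, so this miss is the larger. At the saddle point, C4-C6 spans 2.20 Å to 2.29 Å over the card's middle eight tenths, is estimated at 2.25 Å and calculated at 2.27 Å; O9-C5 spans 2.26 Å to 2.39 Å over the card's middle eight tenths, is estimated at 2.33 Å and calculated at 2.27 Å.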